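Let us put the reaction on the board, take our time, and read the groups off it: `C[C:8]#[N+:2][N-:1]c1ccccc1.Cl[C:3]#[CH:9]>>C[c:8]1[n:2][n:1](-c2ccccc2)[cH:9][c:3]1Cl`. In the molecule with the phenyl ring, C8 carries a methyl group and is joined by a triple bond to N2, which bears the formal positive charge. N2 is joined to N1, which bears the formal negative charge and the phenyl ring. In the chlorinated partner, C3 carries the chlorine, C9 carries the hydrogen, and a triple bond joins the two.

Now look at how the atoms line up. C8, N2 and N1 form a chain of three atoms, with C8 and N1 at its ends, and C3 and C9 are the two carbons of the triple bond. Two bonds form, C8-C3 and N1-C9. C8-N2 and C3-C9 are triple bonds on the left of the arrow and stand as ring bonds on the right of it. The product is a five-membered ring with two adjacent nitrogens. On that ring the methyl group stays on C8, the chlorine on C3, the hydrogen on C9 and the phenyl ring on N1. No bond to any of these four substituents changes in the drawing.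

The step drawn here, read from left to right, is a 1,3-dipolar cycloaddition of a nitrile imine to an alkyne.

We now need a common footing for the numbers. What follows is electronic energy at B3LYP-D3(BJ)/def2-SVP in the gas phase, with each barrier counted from the complex of the two partners, wherever nothing else is named. By bond order is meant the Wiberg bond order in the IAO basis, by charge the IAO charge.

The pairs to watch are C8 with C3 and N1 with C9. The point at 2% of the stretch of the path in which the bonds change has an electronic energy at B3LYP-D3(BJ)/def2-SVP in the gas phase of 8.2 kcal/mol above the complex of the two partners, with 2.57 Å for C8-C3 (bond order 0.08), 2.60 Å for N1-C9 (0.08).

Where does the transition state lie? The transition state comes at 17% of the stretch of the path in which the bonds change.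

How far have the bond changes come there? Judged by how far the bond changes have come at the transition state, 15% on average (under 40% early, over 60% late), the transition state is early; the per cent of the stretch says where it lies on the way, which is another measure.

How high is the barrier? The calculation finds a barrier that comes to 10.2 kcal/mol in electronic energy above the complex of the two partners at B3LYP-D3(BJ)/def2-SVP in the gas phase. Right beside it stands a barrier that comes to 12.1 kcal/mol in electronic energy above the complex of the two partners at ωB97M-V/def2-TZVP//B3LYP-D3(BJ)/def2-SVP in the gas phase.

The path has a single stage.

Back to C8-C3 and N1-C9 on the board. The point at 75% of the stretch of the path in which the bonds change has an electronic energy at B3LYP-D3(BJ)/def2-SVP in the gas phase of 51.3 kcal/mol below the complex of the two partners, with 1.51 Å for C8-C3 (bond order 1.08), 1.85 Å for N1-C9 (0.86).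

From the point at 75% of that stretch the energy has 54.7 kcal/mol yet to fall to the minimum at the product end of the path. Over the whole path we have a -106.0 kcal/mol reaction energy in electronic energy between the minima at the two ends of the path at B3LYP-D3(BJ)/def2-SVP in the gas phase.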